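In `C[S:3]CC1CC1` the sulfur S3 carries two groups: a methyl group and a cyclopropylmethyl group, whose three-membered ring stands one carbon away from S3. In `C[CH2:7][Br:6]` the methylene carbon C7 carries a methyl group and the bromine Br6.

The step as drawn is `C[S:3]CC1CC1.C[CH2:7][Br:6]>>C[S@+:3](CC1CC1)[CH2:7]C.[Br-:6]`.

The step drawn here, read from left to right, is a bimolecular alkylation of a sulfide by an alkyl halide to a sulfonium salt.

S3-C7 forms and C7-Br6 breaks. S3 starts with two carbon neighbours and ends with three and a positive charge, and Br6 leaves as bromide.

From these structures one would expect a substitution at C7, with the sulfur lone pair attacking from the back side. The forecaster reasoned that bond making and bond breaking would be coupled in one motion of the methylene group, with a single transition state and no intermediate.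

How high should the barrier be? The forecaster judged that the sulfur would behave as an ordinary, moderately nucleophilic sulfide. It reasoned that the unhindered primary carbon and the good leaving group should help, but that sulfur would react less readily than an amine.

What of the position of the transition state? The forecaster reasoned that charge would build up on the departing bromide while the sulfur only gradually took on positive charge. It expected a transition state at the centre, with the breaking of the carbon-bromine bond slightly in the lead.

What follows is electronic energy at B3LYP-D3(BJ)/ma-def2-SVP (with p functions on hydrogen) in a conductor-like polarizable continuum model of acetonitrile wherever nothing else is named, with each barrier counted from the complex of the two partners; the geometries were optimised in that medium too. Further, by bond order is meant the Wiberg bond order in the IAO basis.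

How many stages does the path have? The blind forecast that the path would run in one stage holds: the path runs in one stage.

S3-C7 and C7-Br6 are the bonds to look at on the way up. At 4% of the stretch of the path in which the bonds change the electronic energy at B3LYP-D3(BJ)/ma-def2-SVP (with p functions on hydrogen) in a conductor-like polarizable continuum model of acetonitrile is 5.4 kcal/mol above the complex of the two partners, with S3-C7 at 2.97 Å (bond order 0.05), C7-Br6 at 2.13 Å (0.87).

Where does the transition state lie? The transition state comes at 47% of the stretch of the path in which the bonds change.

The blind forecast that the transition state would be central holds: the two forming and breaking bonds have made 47% of their change in bond order at the transition state, on average: by that measure (under 40% early, over 60% late) it is central; where it lies on the way, in per cent of the stretch, is another measure.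

The calculation gives a barrier of 20.3 kcal/mol in electronic energy above the complex of the two partners at ωB97M-V/def2-TZVP//B3LYP-D3(BJ)/ma-def2-SVP (with p functions on hydrogen) in a conductor-like polarizable continuum model of acetonitrile. Along the path itself it finds a barrier of 14.5 kcal/mol in electronic energy above the complex of the two partners at B3LYP-D3(BJ)/ma-def2-SVP (with p functions on hydrogen) in a conductor-like polarizable continuum model of acetonitrile.

The blind forecast of 22.0 kcal/mol for the barrier in electronic energy above the complex of the two partners at B3LYP-D3(BJ)/ma-def2-SVP (with p functions on hydrogen) in a conductor-like polarizable continuum model of acetonitrile came out 7.5 kcal/mol too high.

Where along the stretch does each bond reach the middle of its change? C7-Br6 reaches half of its change at 44% of the stretch of the path in which the bonds change, and S3-C7 reaches half of its change at 56% of that stretch.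

As to the sequence, the blind forecast that C7-Br6 would change before S3-C7 along the path has the numbers leaning in its favour: they put C7-Br6 ahead, though not by enough on every measure for a firm call.

Now S3-C7 and C7-Br6 once more, on the other side of the saddle point. At 76% of the stretch of the path in which the bonds change the electronic energy at B3LYP-D3(BJ)/ma-def2-SVP (with p functions on hydrogen) in a conductor-like polarizable continuum model of acetonitrile is 8.7 kcal/mol above the complex of the two partners, with S3-C7 at 2.22 Å (bond order 0.71), C7-Br6 at 2.82 Å (0.14).

Even so, the point at 76% of that stretch is not the path's end: its energy stands 21.1 kcal/mol above the minimum at the product end of the path. The whole step carries a reaction energy of -12.4 kcal/mol in electronic energy between the minima at the two ends of the path at B3LYP-D3(BJ)/ma-def2-SVP (with p functions on hydrogen) in a conductor-like polarizable continuum model of acetonitrile.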